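What sits on the reacting atoms? In the reactant `[H]/N=[C:4](\N)[CH2:2][CH2:9][C:3](C)=O`, C4 is the carbon of an amidine group: it bears an imine nitrogen and an amino group, and it is bonded to the methylene C2. C3 is a ketone carbon that bears a methyl group and an oxygen, and it is bonded to the methylene C9. The two methylene carbons are bonded to each other.

Which bonds have to change? In the products `[CH2:9]=[CH2:2]` and `[H]/N=[C:4](\N)[C:3](C)=O`, the two methylene carbons have left as ethene. So C2-C4 breaks, C9-C3 breaks, and C4-C3 forms. The reacting atoms form a ring of four atoms at the transition state.

What would one expect from the structures alone? The forecaster reasoned that a four-centre exchange of single bonds should be electronically unfavourable, so the barrier should be very high. It thought that the conjugating groups on C4 and C3 would take something off that height. The forecaster pictured the amino group stabilising C4 as it detaches from C2, so that C2-C4 would be largely broken at the saddle point. The new bond C4-C3 was expected to be only partly made there, with the breaking bond the further along of the two.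

The energies are electronic energies at B3LYP-D3/TZVP in the gas phase, each side as the set optimised it, each molecule on its own: the energies and the saddle point come from the RGD1 data set, which assigned the saddle point to this reaction with a trained classifier and reports no path followed from it at a DFT level. Ours are the bond orders (Wiberg, IAO basis) and the IAO charges, at B3LYP-D3(BJ)/def2-SVP on the set's geometries.

How long are the three bonds at the saddle point? The optimised structure has C4-C3 at 1.90 Å and C2-C4 at 2.21 Å and C9-C3 at 1.72 Å at the transition state. For the new bond, the forecast of 2.00 Å for C4-C3 was 0.10 Å too long, which counts as a hit. The forecast of 2.30 Å for C2-C4 was 0.09 Å too long, which counts as a hit.

How far has each bond come? In terms of bond order, C4-C3 has made 55% of its change in bond order, and C2-C4 has made 74% of its change in bond order. The third bond is another matter: C9-C3 has made 33% of its change in bond order. Among the two breaking bonds, C2-C4 is further along than C9-C3 at the transition state. On the amidine carbon's two bonds: the blind forecast that C2-C4 would be further along than C4-C3 at the transition state has the numbers leaning in its favour: they put C2-C4 ahead, though not by enough on every measure for a firm call.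

Which side does the saddle point look like? By these shares, the transition state is central.

How high is the climb? The calculation finds a barrier above the reactant that comes to 88.8 kcal/mol. As to that height, the blind forecast of 95.0 kcal/mol for the barrier was 6.2 kcal/mol too high.

How do the two sides compare? Between reactant and products stands a 25.9 kcal/mol reaction energy. The way back, from ethene and the acyl amidine, has a 62.9 kcal/mol reverse barrier above the separate products.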